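Let us start with what is on the board, `C[N+:7](C)([C@H:6](C(N)=O)[CH3:8])[O-:3]>>NC(=O)[CH:6]=[CH2:8].C[N:7](C)[OH:3]`. N7 carries a formal positive charge, two methyl groups and O3, which carries a formal negative charge. The fourth group on N7 is C6. C6 bears the primary amide group and the methyl carbon C8, and H8 sits on C8. Reading across the arrow, the H8-O3 bond forms, the H8-C8 bond breaks, the C6-N7 bond breaks, and C8-C6 rises to a double bond. The two products are `C=CC(N)=O` and `CN(C)O`.

How high should this climb be from the structures alone? The forecaster reasoned that the forming double bond should begin to conjugate with the amide carbonyl and ease the climb. It reasoned that the amide should also weaken the C6-N7 bond. The forecaster argued that H8 would be an unactivated methyl hydrogen that should keep the barrier up. For the overall balance, the forecaster weighed the two lost bonds against the new H8-O3 bond and a conjugated carbon-carbon double bond. It concluded that the products should lie above the reactant in electronic energy.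

Now we need a convention for the count. Barriers are counted from the reactant at its lowest located minimum; unless something else is named they are given in electronic energy, in the gas phase, at ωB97M-V/def2-TZVP//B3LYP-D3(BJ)/def2-SVP. In the calculation the step has a 31.5 kcal/mol barrier in electronic energy above the reactant at its lowest located minimum at ωB97M-V/def2-TZVP//B3LYP-D3(BJ)/def2-SVP in the gas phase. For that climb, the blind forecast of 26.0 kcal/mol for the barrier in electronic energy above the reactant at its lowest located minimum at ωB97M-V/def2-TZVP//B3LYP-D3(BJ)/def2-SVP in the gas phase was 5.5 kcal/mol too low.

Let us keep the same saddle point and change the kind of energy. Taking zero-point energy next, we have a 27.1 kcal/mol barrier in electronic energy with zero-point energy above the reactant at its lowest located minimum at ωB97M-V/def2-TZVP//B3LYP-D3(BJ)/def2-SVP in the gas phase. Moving on to enthalpy, we write down a 27.4 kcal/mol barrier in enthalpy above the reactant at its lowest located minimum at ωB97M-V/def2-TZVP//B3LYP-D3(BJ)/def2-SVP in the gas phase. Free energy comes next, and the board gets a 26.6 kcal/mol barrier in free energy (harmonic, 1 atm) above the reactant at its lowest located minimum at ωB97M-V/def2-TZVP//B3LYP-D3(BJ)/def2-SVP in the gas phase. Treating the low modes after Grimme, we arrive at a 26.8 kcal/mol barrier in free energy (low modes after Grimme, 1 atm) above the reactant at its lowest located minimum at ωB97M-V/def2-TZVP//B3LYP-D3(BJ)/def2-SVP in the gas phase. A standard state fixes the reference concentration or pressure at which each species enters a free energy. Referring that treatment to molar concentration, we have a 26.8 kcal/mol barrier in free energy (low modes after Grimme, 1 M) above the reactant at its lowest located minimum at ωB97M-V/def2-TZVP//B3LYP-D3(BJ)/def2-SVP in the gas phase.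

Where does the count begin? The minimum at the reactant end of the path is a starting point of its own, and from it we count a 22.8 kcal/mol barrier in electronic energy above the minimum at the reactant end of the path at ωB97M-V/def2-TZVP//B3LYP-D3(BJ)/def2-SVP in the gas phase.

That leaves the balance of the whole step, where the calculation finds a reaction energy in electronic energy between the separate, relaxed molecules of the two sides at ωB97M-V/def2-TZVP//B3LYP-D3(BJ)/def2-SVP in the gas phase that comes to 13.6 kcal/mol. The blind forecast of 4.0 kcal/mol for the reaction energy in electronic energy between the separate, relaxed molecules of the two sides at ωB97M-V/def2-TZVP//B3LYP-D3(BJ)/def2-SVP in the gas phase was 9.6 kcal/mol too low.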